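A: Take the step as drawn: `CN(C)C(=O)[C@@H:5](C)[CH2:9][O:8][C:1](C)=[O:2]>>C[C:1]([OH:2])=[O:8].CN(C)C(=O)[C:5](C)=[CH2:9]`. The forecaster thought of six atoms reorganising in one motion.

B: Which six atoms, and how are they joined in the reactant?

A: O2, C1, O8, C9, C5 and H5. C1 is the carbonyl carbon of the acetyl part, with O2 as its carbonyl oxygen and O8 as its link to the methylene carbon C9. C9 is bonded to C5, and C5 bears H5.

A: As drawn, from left to right, this step is an ester pyrolysis (syn elimination of an acid from a carboxylic or carbonic ester).

B: Read the changes off the drawing for me.

A: H5-C5 and C9-O8 break, and H5-O2 forms. C5-C9 gains double-bond character, O8-C1 rises to a double bond, and C1-O2 drops to a single bond. The two products are `CC(=O)O` and `C=C(C)C(=O)N(C)C`.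

B: What else sits on C5?

A: A methyl group and the dimethylamide group.

B: What did the forecaster make of those two groups?

A: It reasoned that the amide carbonyl would make H5 more acidic. It thought that negative character at C5 would spread into that carbonyl. The forecaster argued that the methyl group would stabilise the emerging alkene. It reasoned that the same methyl group would also stabilise partial positive character at C9. The forecaster judged that conjugation of the alkene with the amide carbonyl would pull the barrier down a little.

B: And the acetyl end of the molecule?

A: The forecaster assumed that the leaving carboxylate would give no extra push.

B: Where did all of that lead for the barrier?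

A: The forecaster concluded that the barrier should lie noticeably below that of a plain alkyl acetate.

B: And for the hydrogen in transit?

A: H5 should stand roughly between C5 and O2, with H5-C5 stretched and H5-O2 forming. The forecaster expected a central transition state overall.

B: Then on to the calculation. Begin at C5: what happens to its hydrogen?

A: The calculation starts from an H5-C5 distance of 1.10 Å at the reactant end of the path and arrives at an H5-C5 distance of 1.34 Å at the transition state. The forecast of 1.38 Å for H5-C5 came out 0.04 Å too long, which counts as a hit.

B: What about the other side of H5?

A: The acid has an H5-O2 distance of 0.98 Å at the product end of the path, and the saddle point has an H5-O2 distance of 1.28 Å at the transition state. The forecast of 1.25 Å for H5-O2 came out 0.03 Å too short, which counts as a hit.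

B: Now the carbon-oxygen bond that breaks.

A: The optimised structures have a C9-O8 distance of 1.43 Å at the reactant end of the path and then a C9-O8 distance of 1.97 Å at the transition state. The saddle point also has an angle H5-C5-C9-O8 of 9° at the transition state.

B: Next question: the bonding itself.

A: By bond order is meant the Wiberg bond order in the IAO basis, by charge the IAO charge, at B3LYP-D3(BJ)/def2-SVP. The saddle point holds an H5-O2 bond order of 0.38 at the transition state, an H5-C5 bond order of 0.43 and a C9-O8 bond order of 0.39. The bond order of H5-C5 at the transition state, 0.43, and that of C9-O8, 0.39, are about the same.

B: And the bonds among the heavy atoms of the ring?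

A: There the computed structure has a C5-C9 bond order of 1.32 at the transition state, an O8-C1 bond order of 1.46 and a C1-O2 bond order of 1.40.

B: Can you put the three forming and breaking bonds on one scale?

A: H5-O2 stands at 48% of its change in bond order; H5-C5 stands at 54% of its change in bond order; C9-O8 stands at 57% of its change in bond order. C9-O8 and H5-C5 are about equally far along at the transition state. The three forming and breaking bonds have made 53% of their change in bond order on average at the transition state, with a synchronicity of 0.95 at the transition state. The blind forecast that the transition state would be central holds: this is a central transition state.

B: That leaves the energy. What is the convention?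

A: Barriers are counted from the minimum at the reactant end of the path; unless something else is named they are given in electronic energy, in the gas phase, at ωB97X-D/def2-SVP//B3LYP-D3(BJ)/def2-SVP. Next comes a 15.2 kcal/mol reaction energy in electronic energy between the minima at the two ends of the path at ωB97X-D/def2-SVP//B3LYP-D3(BJ)/def2-SVP in the gas phase.

B: What does a continuum medium do to the climb?

A: Going from the gas phase to the SMD (solvation model based on density) continuum model of acetonitrile at B3LYP-D3(BJ)/def2-SVP, in electronic energy, moves the barrier, counted from the reactant at its lowest located minimum, by 1.0 kcal/mol, which counts as about the same. Going from the gas phase to the SMD (solvation model based on density) continuum model of toluene at B3LYP-D3(BJ)/def2-SVP, in electronic energy, moves the barrier, counted from the reactant at its lowest located minimum, by 0.7 kcal/mol, which counts as about the same.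

B: And the barrier itself, across the methods?

A: With the saddle point and the minima on both sides kept as optimised at B3LYP-D3(BJ)/def2-SVP, the barrier in electronic energy above the minimum at the reactant end of the path in the gas phase comes to 48.1 kcal/mol at B3LYP-D3(BJ)/def2-SVP, 49.9 kcal/mol at B3LYP-D3(BJ)/6-31G(d), 49.9 kcal/mol at PBE0-D3(BJ)/def2-SVP, 52.2 kcal/mol at ωB97X-D/6-311+G(d,p) and 53.2 kcal/mol at ωB97X-D/def2-SVP. The blind forecast of 43.0 kcal/mol for the barrier in electronic energy above the minimum at the reactant end of the path at ωB97X-D/def2-SVP//B3LYP-D3(BJ)/def2-SVP in the gas phase came out 10.2 kcal/mol too low.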